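In `FC(F)(F)C(F)(F)[C:6](CCC/[CH:2]=[CH:3]/[CH:1]=[CH2:8])=[CH2:9]>>FC(F)(F)C(F)(F)[C@@:6]12CCC[C@@H:2]1[CH:3]=[CH:1][CH2:8][CH2:9]2`, two bonds have to be made: C8-C9 and C2-C6. No bond has to break outright; C8-C1, C3-C2 and C9-C6 each drop to a single bond, while C1-C3 rises to a double bond. Three methylene groups link C6 to C2, so the new C2-C6 bond closes a five-membered ring. The new C8-C9 bond closes a six-membered ring, and the two rings share the C2-C6 bond. C6 keeps its pentafluoroethyl group and becomes a ring-fusion carbon.

As drawn, from left to right, this step is an intramolecular Diels-Alder reaction.

What shape do the reacting atoms take at the saddle point? The saddle point and the minima on both sides were optimised at B3LYP-D3(BJ)/def2-SVP, and the saddle point is cis at the ring fusion. Every other level named below is a single point on those geometries.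

How high does the saddle point stand above the reactant, and what separates the two ends of the step in energy? Energies are given in electronic energy at B3LYP-D3(BJ)/def2-SVP in the gas phase, unless something else is named, and a barrier is counted from the reactant at its lowest located minimum. The calculation finds a barrier in electronic energy above the reactant at its lowest located minimum at B3LYP-D3(BJ)/def2-SVP in the gas phase that comes to 21.5 kcal/mol. For the two ends of the step, the computed figure is a reaction energy in electronic energy between the separate, relaxed molecules of the two sides at B3LYP-D3(BJ)/def2-SVP in the gas phase that comes to -35.0 kcal/mol.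

What barrier does PBE0-D3(BJ)/def2-TZVP give on those geometries? The single points yield a barrier in electronic energy above the reactant at its lowest located minimum at PBE0-D3(BJ)/def2-TZVP//B3LYP-D3(BJ)/def2-SVP in the gas phase that comes to 22.2 kcal/mol. For the two ends of the step, they yield a reaction energy in electronic energy between the separate, relaxed molecules of the two sides at PBE0-D3(BJ)/def2-TZVP//B3LYP-D3(BJ)/def2-SVP in the gas phase that comes to -39.8 kcal/mol. How far apart do the two barriers lie? Set against B3LYP-D3(BJ)/def2-SVP, PBE0-D3(BJ)/def2-TZVP//B3LYP-D3(BJ)/def2-SVP moves the barrier, counted from the reactant at its lowest located minimum, by 0.6 kcal/mol, which counts as about the same, both in electronic energy in the gas phase.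

And what does ωB97X-D/def2-TZVP give for the same saddle point? Its single points come to a barrier in electronic energy above the reactant at its lowest located minimum at ωB97X-D/def2-TZVP//B3LYP-D3(BJ)/def2-SVP in the gas phase that comes to 29.0 kcal/mol. The two ends of the step stand at a reaction energy in electronic energy between the separate, relaxed molecules of the two sides at ωB97X-D/def2-TZVP//B3LYP-D3(BJ)/def2-SVP in the gas phase that comes to -36.6 kcal/mol. What is the distance from the barrier on the optimisation level? Set against B3LYP-D3(BJ)/def2-SVP, ωB97X-D/def2-TZVP//B3LYP-D3(BJ)/def2-SVP raises the barrier, counted from the reactant at its lowest located minimum, by 7.4 kcal/mol, both in electronic energy in the gas phase.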